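`C[Si](C)(C)C[C:2]1=[C:1](C#N)[C@@H:8]2O[C@H:4]1[CH:9]=[CH:3]2`

C1 carries the cyano group and C2 carries the trimethylsilylmethyl group, and the ring double bond joins these two atoms in this step: `C[Si](C)(C)C[C:2]1=[C:1](C#N)[C@@H:8]2O[C@H:4]1[CH:9]=[CH:3]2>>C[Si](C)(C)C[C:2]#[C:1]C#N.o1[cH:8][cH:3][cH:9][cH:4]1`. Notes for later, going round the reactant atom by atom. C1 is bonded to C2, to the cyano carbon and to C8. C2 is bonded to C1, to C4 and to the methylene carbon of the side chain, and that methylene carbon is bonded to the silicon. So neither substituent stands on a bridgehead; both stand on the alkene carbons of one bridge. C8 and C4 are the two bridgeheads, each with one hydrogen, and the ring oxygen links them. The remaining bridge is C3 and C9, each with one hydrogen, joined by the other ring double bond. C3 is bonded to C8, and C9 is bonded to C4. C1, C2, C4, C9, C3 and C8 make up a six-membered ring. The oxygen spans that ring, and this gives two five-membered rings as well: one through C1 and C2, one through C3 and C9.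

Now the product side. One molecule gives two. The first product is an alkyne: C1 still holds the cyano group, C2 still holds the side chain, and C1 and C2 stay bonded to each other. The second product is furan, a five-membered ring of the oxygen, C8, C3, C9 and C4. The oxygen stays bonded to C8 and C4 throughout. Bond by bond: C8-C1 breaks and C4-C2 breaks, so two bonds break and none forms. C2-C1 rises to a triple bond. In the furan ring, C8-C3 and C9-C4 rise to double bonds, and C3-C9 drops to a single bond.

Energies are electronic, at B3LYP-D3(BJ)/def2-SVP; the barrier is counted from the minimum at the reactant end of the path; each number in a solvent rests on single points at the gas-phase geometries and is set against the gas phase; 0.5 kcal/mol or less counts as about the same. For this fragmentation the calculation finds a barrier of 33.0 kcal/mol in the gas phase. With the conductor-like model, acetonitrile lowers the barrier by 0.3 kcal/mol; toluene lowers it by 0.1 kcal/mol: both count as about the same as in the gas phase. With SMD, acetonitrile raises the barrier by 0.1 kcal/mol; toluene raises it by 0.3 kcal/mol: both count as about the same as in the gas phase. For each solvent the two continuum models, the conductor-like one and SMD, give barriers within 0.5 kcal/mol of each other. Charges are IAO charges. The labelled atoms are the ring carbons C1, C2, C3, C4, C8 and C9 as drawn: C8-C1 and C4-C2 break, C2-C1 rises to a triple bond, C8-C3 and C9-C4 rise to double bonds, and C3-C9 drops to a single bond. The labelled atoms bear about as much charge, whatever its sign, at the transition state as at the reactant end of the path. Take 100 steps computed alike whose labelled atoms bear about as much charge, signs aside, at the transition state: acetonitrile in the conductor-like model lowers the barrier in 46 of them, leaves it about the same in 36 and raises it in 18; this step is among the 36 with about the same barrier; in SMD acetonitrile leaves this step's barrier about the same. This step's gas-phase barrier is better taken from ωB97M-V/def2-TZVP, which on the same geometries gives 40.2 kcal/mol.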